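`C=[CH2:7].O=[CH:1][NH:5][OH:8]`

A: In step 1 C1-C7 and N5-H7 form and C7-H7 and N5-C1 break. The reactants are `C=C` and `O=CNO`, with labels `C=[CH2:7]` and `O=[CH:1][NH:5][OH:8]`. What that leaves behind is `C=CC=O` and `NO`.

B: Let me read that off the drawings. In `O=[CH:1][NH:5][OH:8]` the formyl carbon C1 is bonded to N5, and N5 bears the hydroxyl group, O8 with H8. In `C=[CH2:7]` C7 is a vinyl carbon that bears H7. On the product side, in `C=[CH:7][CH:1]=O`, the formyl group sits on C7. In `[OH:8][NH2:5]` N5 has the former H7 in the place where it had C1.

A: Yes. Set side by side, the two sides differ by a formyl group and a hydrogen in swapped positions on carbon and nitrogen. The hydroxyl group is untouched in this step. The carbon-carbon double bond and the carbonyl group are drawn double on both sides. There are two molecules on each side, and none of the drawn molecules holds a ring.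

B: What shape has the saddle point, then?

A: The reacting atoms C1, C7, H7 and N5 form a ring of four atoms. The optimised structure has 1.86 Å for C1-C7 and 1.33 Å for N5-H7 and 1.36 Å for C7-H7 and 1.59 Å for N5-C1 at the saddle point of step 1.

B: Four lengths for four kinds of bond. How far has each bond come in that one picture?

A: A word on terms: by bond order is meant the Wiberg bond order in the IAO basis, by charge the IAO charge, at B3LYP-D3(BJ)/def2-SVP on the data set's geometries. The two forming bonds are C1-C7 with a bond order of 0.53 at the saddle point of step 1 and N5-H7 with a bond order of 0.40. The two breaking bonds are C7-H7 with a bond order of 0.39 and N5-C1 with a bond order of 0.78.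

B: How high does that ring of four lie, and what ties it to the two sides we drew?

A: The conventions come before any number. A barrier counts from the side before its step, each molecule optimised on its own, and stands, like every energy here, at B3LYP-D3/TZVP in the gas phase; all are electronic energies, without zero-point or thermal corrections. Bond orders and charges are ours, at B3LYP-D3(BJ)/def2-SVP on the RGD1 data set's geometries; the energies, at B3LYP-D3/TZVP, are the set's own; it tied each saddle point to its reaction by a trained classifier and reports no path followed from any of them at a DFT level. The calculation finds a barrier of 67.3 kcal/mol for step 1. Beside it stands a reaction energy of 7.0 kcal/mol for step 1.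

B: Now you want to hand these products to a second entry as its reactants. What are the labels worth there?

A: A caution on exactly that. Labels run through the whole chain; which of several like atoms carries a label into the next step is our convention and no finding. Now my proposal for the second step, with `C=[CH:7][CH:1]=O` and `NO` as reactants: in step 2 H8-C7 and O8-C1 form and O8-H8 and C1-C7 break. That gives `C=C` and `NOC=O`, with labels `C=[CH2:7]` and `O=[CH:1][O:8][NH2:5]`.

B: The drawings, then. In `[OH:8][NH2:5]` O8 bears H8 and is bonded to N5. In `C=[CH:7][CH:1]=O` C1 sits on C7. On the product side the formyl carbon C1 is bonded to O8, while C7 has the former H8 in the place of C1. N5 keeps both its hydrogens and its bond to O8 in this step.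

A: Right. Here the two sides differ by a formyl group and a hydrogen in swapped positions on carbon and oxygen. The double bonds are drawn double on both sides, as in the step before.

B: And the saddle point?

A: The reacting atoms H8, C7, C1 and O8 form a ring of four atoms, and the optimised geometry shows 1.31 Å for H8-C7 and 1.75 Å for O8-C1 and 1.30 Å for O8-H8 and 1.91 Å for C1-C7 at the saddle point of step 2. The forming bonds come out as H8-C7 with a bond order of 0.44 and O8-C1 with a bond order of 0.54. The breaking bonds come out as O8-H8 with a bond order of 0.34 and C1-C7 with a bond order of 0.48.

B: How high is this one?

A: Computed for it is a barrier of 61.1 kcal/mol for step 2. The step comes with a reaction energy of -4.8 kcal/mol for step 2, and in the other direction there is a reverse barrier of 65.8 kcal/mol for step 2.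

B: The last side holds `C=C`, drawn like the alkene of the opening side, and `NOC=O`, which has the atoms of `O=CNO` in another arrangement. What do the labels say of the two ends?

A: The labels say this much. From the first structure to the last, by the labels: N5-H7, H8-C7 and O8-C1 are there at the end and were not at the start; C7-H7, N5-C1 and O8-H8 were there at the start and are not at the end; C1-C7 forms and breaks again on the way.

B: Good. Then the energies of the whole.

A: A warning comes with them. The data set computed each step by itself, as a separate entry. Laying them end to end is our doing: one entry's product side is the next entry's reactant side, and its energies in the two entries agree within 0.05 kcal/mol. Nothing in the numbers says that a molecule would take this road.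

B: Where do the points of the first step stand on one scale?

A: On one scale there is the saddle point of step 1 lying 67.3 kcal/mol above the starting molecules, then the products of step 1 lying 7.0 kcal/mol above the starting molecules.

B: On the two measures: the largest barrier is step 1's, 67.3 kcal/mol; the largest rise, 68.1 kcal/mol, runs from the starting molecules to step 2's saddle point: judged by electronic energy, no step of this chain is called the slowest.

A: On the top: the saddle point of step 2, 68.1 kcal/mol above the starting molecules, is the highest point of this chain.

B: On the side between the steps: from the products of step 1 it is 60.3 kcal/mol back over step 1's saddle point and 61.1 kcal/mol on over step 2's: the way back is the lower one.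

A: On the second saddle point: step 2's barrier, 61.1 kcal/mol, is counted from the products of step 1, which lie 7.0 kcal/mol above the starting molecules: so the saddle point of step 2 lies 68.1 kcal/mol above the starting molecules.

B: On the last side: the end of this chain lies 2.2 kcal/mol above the starting molecules.

A: And on the whole span: the largest rise of this chain, 68.1 kcal/mol, runs from the starting molecules to the saddle point of step 2.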